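`CO[C:1](=O)[C@@:6]1(C)[CH:8]=[CH:9][CH:5]=[C:3]1CC#N>>CO[C:1](=O)[C@@:3]1(CC#N)[C:6](C)=[CH:8][CH:9]=[CH:5]1`

`CO[C:1](=O)[C@:6]1(C)[CH:8]=[CH:9][CH:5]=[C:3]1OC(C)C>>CO[C:1](=O)[C@:3]1(OC(C)C)[C:6](C)=[CH:8][CH:9]=[CH:5]1`

The two reactions shown share their class: either one, taken from left to right as drawn, is a [1,5]-sigmatropic shift of an acyl group around a cyclopentadiene ring.

Same in both, the cyanomethyl member and the isopropoxy member: a five-membered carbon ring carrying a methyl ester group and a methyl group. On the left-hand side of each reaction, C6 is the saturated ring carbon, bearing the methyl group and the ester carbon C1. On the right-hand side, C3 is the saturated ring carbon and bears the ester carbon, while C6 is a double-bonded ring carbon with its methyl group. The bond changes are the same for both members. C1-C3 forms and C1-C6 breaks. C6-C8 rises to a double bond, and so does C5-C9. C3-C5 drops to a single bond, and so does C9-C8. The one changed group is the substituent on C3: a cyanomethyl group, bonded through its methylene carbon, in the cyanomethyl member, and an isopropoxy group, bonded through its oxygen, in the isopropoxy member. It stands on C3 on both sides, so it is directly on an atom whose bonds change. On the left-hand side that atom is next to C6; on the right-hand side it carries the group and the ester carbon side by side.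

A reaction energy is, for both members, the difference between the reactant and the product, each at its lowest located minimum, left-hand side subtracted from right-hand side; only the level changes; the reaction energies stay electronic and in the gas phase; the structures of reactants and products were optimised once, at B3LYP-D3(BJ)/def2-SVP, and both levels use them; lower means more negative or less positive, and a lower member is named only where the two differ by more than 1.0 kcal/mol.

For the reaction energy at B3LYP-D3(BJ)/def2-SVP the calculation returns -0.5 kcal/mol for the cyanomethyl member and 8.4 kcal/mol for the isopropoxy member: the cyanomethyl member is lower in reaction energy by 8.9 kcal/mol.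

At ωB97M-V/def2-TZVP the reaction energy of the cyanomethyl member is -0.1 kcal/mol and that of the isopropoxy member 8.3 kcal/mol; the cyanomethyl member's reaction energy is the lower of the two, by 8.4 kcal/mol.

Run the isopropoxy member's reaction forwards and the cyanomethyl member's backwards, on paper: the energy of that exchange is the isopropoxy member's reaction energy less the cyanomethyl member's.

As the level changes, the cyanomethyl member's reaction energy shifts by +0.4 kcal/mol, the isopropoxy member's by -0.1 kcal/mol; the difference between the two changes by 0.5 kcal/mol, from +8.9 kcal/mol to +8.4 kcal/mol.

For 155 pairs from 129 reactions of the class, the median sizes are 0.6 kcal/mol for the shift of a reaction energy and 0.3 kcal/mol for the change of a difference; in eight pairs out of ten the change stays at 0.7 kcal/mol or less; a lower member can be named at B3LYP-D3(BJ)/def2-SVP in 78 pairs: at ωB97M-V/def2-TZVP the same member is lower in 60, the other in none, and the call is too close in 18; this pair was itself counted.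

Looking ahead to the next pair of this class, the difference at B3LYP-D3(BJ)/def2-SVP is kept as the estimate at ωB97M-V/def2-TZVP, with 0.7 kcal/mol either way covering eight cases out of ten; the lower member stays the lower in 60 of 78 pairs that can be ranked; for a single reaction energy the median shift is 0.6 kcal/mol, two times the difference's 0.3 kcal/mol or more; what is measured is the change of level, not the error of either level.

In this pair the difference changes by 0.5 kcal/mol, within the rule's 0.7 kcal/mol; the ranking is the same both times: the cyanomethyl member lies lower at B3LYP-D3(BJ)/def2-SVP and at ωB97M-V/def2-TZVP.

How often such an estimate holds was counted on some computed cases of the class; for further cases it may hold less often.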